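I start with the ring of reacting atoms at the saddle point of `Br[C:4]([CH:6]=[CH2:3])=[CH2:2].FC(F)(F)c1cccc([CH:5]=[O:7])c1>>FC(F)(F)c1cccc([C@@H:5]2[CH2:3][CH:6]=[C:4](Br)[CH2:2][O:7]2)c1`. Six atoms stand in that ring: C2, C4, C6, C3, C5 and O7. Now I read the drawing bond by bond. C3-C5 forms. C2-O7 forms. C5-O7 drops to a single bond. C3-C6 and C4-C2 drop to single bonds too. C6-C4 rises to a double bond. The bromine stays on C4, and the aryl ring with its trifluoromethyl group stays on C5. The product carries a new ring of six atoms, with one oxygen in it.

The step drawn here, read from left to right, is a hetero-Diels-Alder reaction of a diene with a heterodienophile.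

The transition state is exo. I take its geometry from B3LYP-D3(BJ)/def2-SVP, in gas phase: the saddle point and the minima on both sides were optimised there. Every other level is a single point on those structures. So I have three questions. How high does the saddle point stand above the two molecules? What separates the two sides in energy? How far does each number differ from one level to the next?

I fix the convention now: unless the sentence names something else, read every energy as electronic energy at B3LYP-D3(BJ)/def2-SVP in the gas phase and every barrier as measured from the separated molecules. The geometry's own level comes first. The calculation gives a barrier of 22.2 kcal/mol in electronic energy above the separated molecules at B3LYP-D3(BJ)/def2-SVP in the gas phase. For the two sides I take a -24.3 kcal/mol reaction energy in electronic energy between the separate, relaxed molecules of the two sides at B3LYP-D3(BJ)/def2-SVP in the gas phase.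

Next I change the basis set and leave the geometry alone. This single point has a barrier of 20.9 kcal/mol in electronic energy above the separated molecules at B3LYP-D3(BJ)/6-31G(d)//B3LYP-D3(BJ)/def2-SVP in the gas phase. Its figure for the two sides is a -24.3 kcal/mol reaction energy in electronic energy between the separate, relaxed molecules of the two sides at B3LYP-D3(BJ)/6-31G(d)//B3LYP-D3(BJ)/def2-SVP in the gas phase. With B3LYP-D3(BJ)/def2-SVP as the reference, B3LYP-D3(BJ)/6-31G(d)//B3LYP-D3(BJ)/def2-SVP gives a barrier, counted from the separated molecules, that is 1.3 kcal/mol lower, in electronic energy in the gas phase.

Now another functional, on that same basis set. I get a barrier of 23.7 kcal/mol in electronic energy above the separated molecules at M06-2X/6-31G(d)//B3LYP-D3(BJ)/def2-SVP in the gas phase. Beside it stands a -31.1 kcal/mol reaction energy in electronic energy between the separate, relaxed molecules of the two sides at M06-2X/6-31G(d)//B3LYP-D3(BJ)/def2-SVP in the gas phase. With B3LYP-D3(BJ)/def2-SVP as the reference, M06-2X/6-31G(d)//B3LYP-D3(BJ)/def2-SVP gives a barrier, counted from the separated molecules, that is 1.5 kcal/mol higher, in electronic energy in the gas phase.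

I keep that functional and change the basis set again. Here I read a barrier of 27.1 kcal/mol in electronic energy above the separated molecules at M06-2X/def2-TZVP//B3LYP-D3(BJ)/def2-SVP in the gas phase. The two sides then show a -26.3 kcal/mol reaction energy in electronic energy between the separate, relaxed molecules of the two sides at M06-2X/def2-TZVP//B3LYP-D3(BJ)/def2-SVP in the gas phase. With B3LYP-D3(BJ)/def2-SVP as the reference, M06-2X/def2-TZVP//B3LYP-D3(BJ)/def2-SVP gives a barrier, counted from the separated molecules, that is 4.9 kcal/mol higher, in electronic energy in the gas phase.

One level remains: a third functional, on the basis set of the geometry's own level. I note a barrier of 25.7 kcal/mol in electronic energy above the separated molecules at ωB97X-D/def2-SVP//B3LYP-D3(BJ)/def2-SVP in the gas phase. With it goes a -30.6 kcal/mol reaction energy in electronic energy between the separate, relaxed molecules of the two sides at ωB97X-D/def2-SVP//B3LYP-D3(BJ)/def2-SVP in the gas phase. With B3LYP-D3(BJ)/def2-SVP as the reference, ωB97X-D/def2-SVP//B3LYP-D3(BJ)/def2-SVP gives a barrier, counted from the separated molecules, that is 3.5 kcal/mol higher, in electronic energy in the gas phase.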